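`C[N+:2](=[CH2:4])[CH2-:1].C[CH:7]=[CH2:3]`

One hydrogen on C4 of the dipole is replaced by an ethyl group: what does this single change do to the cycloaddition with the alkene?

The hydrogen member is drawn as `C[N+:2](=[CH2:4])[CH2-:1].C[CH:7]=[CH2:3]>>C[N:2]1[CH2:4][CH2:3][C@H:7](C)[CH2:1]1`. The ethyl member starts from the dipole `[CH2-:1]/[N+:2](C)=[CH:4]/CC` and the same alkene, `[CH2:3]=[CH:7]C`, and ends in `CC[C@@H:4]1[CH2:3][C@H:7](C)[CH2:1][N:2]1C`. In both members two bonds form, C4-C3 and C1-C7. C4-N2 drops to a single bond, and C3-C7 drops to a single bond. The ring of the product holds five atoms: N2, C4, C3, C7 and C1. The ethyl group stands directly on C4, an atom that gains a bond in this reaction, and C1 at the other end of the dipole carries two hydrogens in both members.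

The questions are now plain. How does the barrier respond to the group? Does the new bond at the substituted carbon, C4-C3, keep pace with C1-C7 at the transition state? What becomes of the charge on C4, and of the energy at the end of the step?

For the energies, the level is ωB97M-V/def2-TZVP//B3LYP-D3(BJ)/def2-SVP in the gas phase, the energies are given in electronic energy and a barrier is counted from the separated molecules, unless something else is named. Going from the hydrogen member to the ethyl member lowers the barrier in electronic energy above the separated molecules at ωB97M-V/def2-TZVP//B3LYP-D3(BJ)/def2-SVP in the gas phase by 2.5 kcal/mol, from 1.0 kcal/mol to -1.5 kcal/mol.

Next come the transition states themselves. By bond order is meant the Wiberg bond order in the IAO basis, by charge the IAO charge, at B3LYP-D3(BJ)/def2-SVP. Both members pass through an endo transition state in which the reacting atoms form a ring of five atoms. How does C4-C3, at the carbon that carries the change, stand against C1-C7? For this pair of new bonds, at the transition state of the hydrogen member, C1-C7 and C4-C3 are about equally far along. At the transition state of the ethyl member, C1-C7 and C4-C3 are about equally far along. Along the path as a whole, the transition state is early in both members. Several other quantities can be set side by side, and the two members are about the same in the mean share of their change in bond order that the two forming bonds have made, the charge on C1, the charge on C3, the charge on C7 and the synchronicity, all at the transition state.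

That leaves the atom that carries the ethyl group. What charge sits on C4 at each saddle point? In the calculation, the charge on C4 at the transition state of the ethyl member, -0.13 e, is more positive than that at the transition state of the hydrogen member, -0.30 e.

Where does each member end, once the ring is closed? The reaction energy in electronic energy between the separate, relaxed molecules of the two sides at ωB97M-V/def2-TZVP//B3LYP-D3(BJ)/def2-SVP in the gas phase for the hydrogen member, -73.4 kcal/mol, is higher than that for the ethyl member, -78.1 kcal/mol.

For the barrier the calculation also has a second comparison: the barrier in electronic energy above the separated molecules at B3LYP-D3(BJ)/def2-SVP in the gas phase for the ethyl member, -4.2 kcal/mol, is lower than that for the hydrogen member, -2.1 kcal/mol.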